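`O=[C:1]1[O:7][CH2:9][C@@H:3]1Cl>>O=[C:1]=[O:7].Cl[CH:3]=[CH2:9]`

`O=[C:1]1[O:7][CH2:9][C@H:3]1c1ccccn1>>O=[C:1]=[O:7].c1ccc([CH:3]=[CH2:9])nc1`

The pair shown is made of two reactions of a single class: from left to right as drawn, a loss of carbon dioxide from a beta-lactone ([2+2] cycloreversion to an alkene) each time.

One swap separates the two structures: the group on C3 is a chlorine atom in the chloro member and a pyridine ring, joined through its carbon next to the ring nitrogen, in the 2-pyridyl member. The left-hand side of each reaction is one molecule, a beta-lactone with a four-membered ring. Its ring runs C1, O7, C9, C3 and back to C1, and C1 also carries the carbonyl oxygen. The right-hand side is two molecules: carbon dioxide, which holds C1 and O7, and an alkene, which holds C3 and C9, with C9 as its methylene end. In both members two bonds break, C3-C1 and C9-O7. O7-C1 is single on the left and double on the right, and C3-C9 is single on the left and double on the right. The changed group is on C3 on both sides, so it sits directly on an atom whose bonds change: a ring carbon on the left, an alkene carbon on the right.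

Reaction energies are ranked with their signs, the more negative being the lower, and not ranked at 1.0 kcal/mol or less apart; the structures of reactants and products were optimised once, in the gas phase, and both media use them; right-hand side less left-hand side, taken between the separate, relaxed molecules of the two sides: that is either member's reaction energy; neither the kind of energy nor the level changes: each number is an electronic reaction energy at B3LYP-D3(BJ)/def2-SVP.

Taken in the gas phase, the reaction energy is -14.8 kcal/mol in the chloro member's case and -13.0 kcal/mol in the 2-pyridyl member's: a difference of 1.8 kcal/mol, and the chloro member lies lower.

In a conductor-like polarizable continuum model of toluene the chloro member shows a reaction energy of -13.2 kcal/mol, the 2-pyridyl member one of -12.1 kcal/mol; the two differ by 1.1 kcal/mol, with the chloro member the lower.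

On paper, the 2-pyridyl member's reaction forwards and the chloro member's backwards add up to an exchange, whose energy is the 2-pyridyl member's reaction energy less the chloro member's.

The shifts from the gas phase to the conductor-like model of toluene are +1.6 kcal/mol (the chloro member) and +0.9 kcal/mol (the 2-pyridyl member); the difference was +1.8 kcal/mol and becomes +1.1 kcal/mol: a change of 0.7 kcal/mol.

In this class, where 196 pairs of 106 reactions are counted, a pair's difference changes by a median of 0.3 kcal/mol, against 1.4 kcal/mol for a reaction energy alone, both as sizes; in eight pairs out of ten the change is 0.5 kcal/mol or less; of 140 pairs with a lower member in the gas phase, that member is still the lower in the conductor-like model of toluene in 133, the other one in none, and the call is too close in 7; this pair was itself counted.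

If a further pair from the class is to be judged, estimate the difference in the conductor-like model of toluene by the one in the gas phase; eight times out of ten the two lie within 0.5 kcal/mol; the ranking is kept in 133 of 140 ranked pairs; the 0.3 kcal/mol of a difference compares with 1.4 kcal/mol for a reaction energy on its own: at least double; the counts compare one setting with the other and give no verdict on the continuum model.

This pair: a change of 0.7 kcal/mol in the difference, outside the 0.5 kcal/mol that covers eight pairs in ten; and the chloro member keeps the lower reaction energy from the gas phase to the conductor-like model of toluene.

How often such an estimate holds was counted on some computed cases of the class; for further cases it may hold less often.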